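The forecaster could see the drawn structures and the bonds that change, and it could see no number of the calculation. Here is the step as drawn: `C(=N/O)/c1c(NCc2ccccc2OC)ncn[c:2]1[Cl:3].C[NH:4]C>>n1c(c(/C=N\O)[c:2]([NH+:4](C)C)nc1)NCc1ccccc1OC.[Cl-:3]`. The step is an attack of a neutral amine on a chlorine-bearing heteroaryl carbon. The substrate holds a six-membered ring with two ring nitrogens. Chlorine sits on C2 of that ring, and N4 of the dimethylamine carries one hydrogen and two methyl groups. C2-N4 forms and C2-Cl3 breaks. As drawn, the product carries a formal positive charge on N4, beside a chloride ion.

The forecaster reasoned that the two ring nitrogens should take up negative charge and make C2 a good target. It expected the amino group on the far side of the ring to weaken that effect somewhat. The forecaster argued that in the gas phase two neutral partners would have to pay in full for separating charge. It expected no stable charged adduct, and it expected attack and chloride loss to come in one single step. Any relief should be internal. The hydrogen on N4 might lean toward Cl3, and the oxime hydroxyl might help to hold the departing chloride. The forecaster judged that these weak contacts would ease the cost of separating charge only in part.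

The forecaster thought the transition state should lie late, since the neutral partners would have to pay for that charge separation. It expected C2-N4 to be fairly short, and it expected C2-Cl3 to be stretched beyond its normal length as chloride began to leave.

A neural network potential named OrbMol v2 provided both energies and geometries. For the numbers below, the scale is gas-phase electronic energy, from the complex of both partners. The attack of N4 on C2 faces a barrier that comes to 17.7 kcal/mol. The blind guess of 29.0 kcal/mol for the barrier was 11.3 kcal/mol too high. Next comes a -12.2 kcal/mol reaction energy from start to end of the path, the products lying together as an ion pair. One arrangement and conformer of the partners was followed, and a lower one is not ruled out.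

Now to the transition state itself. Bond orders (Wiberg) and charges are from GFN2-xTB. The dimethylamine has given up electron density at the transition state, and the substrate has taken up electron density at the transition state. The two changing bonds appear there with C2-N4 with a bond order of 0.42 at the transition state and C2-Cl3 with a bond order of 0.89.

The lengths come last. For the new bond the calculation yields C2-N4 measuring 1.47 Å at the product end and C2-N4 measuring 1.88 Å in the transition state. The guess of 1.70 Å for C2-N4 turned out 0.18 Å too short. For the bond to chlorine the optimised structures give C2-Cl3 of length 1.74 Å at the path's reactant end and C2-Cl3 measuring 1.81 Å at the saddle point. The guess of 2.30 Å for C2-Cl3 came out 0.49 Å too long. The potential approximates ωB97M-V with def2-TZVPD. To match DFT on similar steps, the energy of the saddle point was lowered by three tenths of a kcal/mol. Not drawn is a hydrogen bond at the transition state, from a hydrogen on nitrogen of the dimethylamine to a hydroxyl oxygen of the substrate.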